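`CC(C)(C)C[C@:3]1(F)[N:6]=[N:5]1`

Fluorine and a methylene group sit on the reacting carbon C3, whose other two bonds run to N5 and N6: `CC(C)(C)C[C@:3]1(F)[N:6]=[N:5]1>>CC(C)(C)C[C:3]F.[N:6]#[N:5]`. As drawn, from left to right, this step is a loss of dinitrogen from a diazirine to a carbene. In the reactant, C3, N5 and N6 form a three-membered ring, and C3 carries no hydrogen. The methylene carbon next to C3 is joined to a further carbon bearing three methyl groups. Two bonds break, C3-N6 and C3-N5. The product carbene has C3 bonded to two atoms alone, the fluorine and the methylene carbon. The second product is dinitrogen, and N6-N5, a double bond in the reactant, is drawn as a triple bond in that molecule. No structure was relaxed in a solvent model: each such model acts on the gas-phase geometries as they are; each barrier stands above the reactant at its lowest located minimum; the level is B3LYP-D3(BJ)/def2-SVP throughout, and the kind of energy is electronic. This step's barrier stands at 37.2 kcal/mol in a conductor-like polarizable continuum model of acetonitrile and at 38.1 kcal/mol in the SMD (solvation model based on density) continuum model of acetonitrile: the change of model shifts the barrier by +0.9 kcal/mol. Across the 105 steps counted in this class, this change of model moves the barrier by +0.6 kcal/mol in the median; +0.1 kcal/mol to +1.0 kcal/mol covers eight of ten steps; this step belongs to those counted and lies within that span. Should a further step of the class come up, the barrier in the conductor-like model of acetonitrile plus 0.6 kcal/mol serves as the estimate of the one in the SMD model of acetonitrile; that estimate has a margin of 0.5 kcal/mol, the farthest that the span runs from its median; that margin is on the change of model alone; more than half of the median shift is margin here (0.5 kcal/mol of 0.6 kcal/mol): the direction carries to a further step, the size much less so. Taking this step as the case, 37.2 kcal/mol plus 0.6 kcal/mol is 37.8 kcal/mol; the calculation in the SMD model of acetonitrile gives 38.1 kcal/mol; the two lie 0.3 kcal/mol apart, inside the margin; with nothing added the gap would be 0.9 kcal/mol.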